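Picture what the forecaster had to work with: two drawn structures, the list of bonds that change, and the question. What was missing? Every number of the calculation. You are in the same position at the start, so look at the drawings with me.

The reaction is `CC[CH:7]=[N+:5]=[N-:9].CS[CH:1]=[CH2:8]>>CC[C@@H:7]1[N:5]=[N:9][C@@H:1](SC)[CH2:8]1`, and partner A is `CC[CH:7]=[N+:5]=[N-:9]`, which bears N5, C7 and N9, and partner B is `[CH2:8]=[CH:1]SC`, which bears C1 and C8. In partner A the three atoms C7, N5 and N9 stand in a row, with an ethyl group on C7. In partner B a methylthio group sits on C1, and C8 is a methylene end. Two new bonds are needed: C7-C8 forms and N9-C1 forms. The product `CC[C@H]1C[C@H](SC)N=N1` holds a ring of five atoms.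

How did the reasoning go from there? The forecaster reasoned that C7 is the nucleophilic end of the three-atom chain, and it reasoned that the ethyl group adds to that. It thought that the leading orbital interaction would pair a filled orbital weighted on C7 with an empty orbital weighted on C8, mistaking C8 for the electrophilic end of the alkene, when the π-donating methylthio group makes C8 the nucleophilic end. Sulfur was expected to steady any positive character growing on C1. From that supposed imbalance the forecaster concluded that C7-C8 should be the tighter contact at the saddle point, while N9-C1 should still be noticeably longer. For the barrier, the forecaster argued that the frontier gap should be wider here than with an acrylate as the alkene. The ethyl group was expected to add some cost at C7. As to the look of the saddle point, the forecaster pictured both new bonds as still long, but it pictured C7 and C8 as already pyramidal, and it guessed a central transition state.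

Now to the calculation, one item at a time. What does the path look like overall? In the calculation the path runs in one stage, and the reacting atoms form a ring of five atoms at the saddle point. Take the carbon-carbon contact: the optimised structure has C7-C8 measuring 2.19 Å at the transition state, against C7-C8 measuring 1.53 Å at the product end of the path. The blind forecast of 2.20 Å for C7-C8 at the transition state came out 0.01 Å too long, which counts as a hit. And the contact between nitrogen and carbon? There the geometry shows N9-C1 measuring 2.41 Å, and the ring ends with N9-C1 measuring 1.50 Å at the product end of the path. On this second distance, the blind forecast of 2.60 Å for N9-C1 at the transition state came out 0.19 Å too long.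

How high is the climb? You need a convention before any energy: energies are given in electronic energy at ωB97M-V/def2-TZVP//B3LYP-D3(BJ)/def2-SVP in the gas phase, unless something else is named, and a barrier is counted from the complex of the two partners. It helps to see what each molecule pays to reach the saddle-point shape. The computed cost is 17.2 kcal/mol of electronic energy to distort partner A into its transition-state shape at B3LYP-D3(BJ)/def2-SVP in the gas phase. For the alkene it is 5.8 kcal/mol of electronic energy to distort partner B into its transition-state shape at B3LYP-D3(BJ)/def2-SVP in the gas phase. Against these stands an electronic interaction energy of -14.0 kcal/mol between the two distorted partners at the transition state at B3LYP-D3(BJ)/def2-SVP in the gas phase. The orbitals belong here too: the gap from the HOMO of partner B to the LUMO of partner A at B3LYP-D3(BJ)/def2-SVP, 4.6 eV, is smaller than the gap from the HOMO of partner A to the LUMO of partner B at B3LYP-D3(BJ)/def2-SVP, 5.8 eV. Judged by these gaps at this level, the guess that the leading interaction would pair a filled orbital of partner A with an empty orbital of partner B does not hold. The step itself ends with a reaction energy in electronic energy between the minima at the two ends of the path at ωB97M-V/def2-TZVP//B3LYP-D3(BJ)/def2-SVP in the gas phase that comes to -38.0 kcal/mol. Counted from the complex, the calculation finds a 17.0 kcal/mol barrier in electronic energy above the complex of the two partners at ωB97M-V/def2-TZVP//B3LYP-D3(BJ)/def2-SVP in the gas phase. For the height, then: the blind forecast of 16.0 kcal/mol for the barrier in electronic energy above the complex of the two partners at ωB97M-V/def2-TZVP//B3LYP-D3(BJ)/def2-SVP in the gas phase came out 1.0 kcal/mol too low, which counts as a hit.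

One question is left: where on the way from reactants to product does the saddle point stand? A note on terms: bond orders are Wiberg bond orders in the IAO basis and charges are IAO charges, at B3LYP-D3(BJ)/def2-SVP. Bond by bond, C7-C8 has made 37% of its change in bond order at the transition state, and N9-C1 has made 26% of its change in bond order. On average the two forming bonds stand at 32% of their change in bond order. The old multiple bonds of the two partners show a C7-N5 bond order of 1.28, a C8-C1 bond order of 1.58 and an N5-N9 bond order of 2.26. Concerning the position, the blind forecast that the transition state would be central does not hold: this is an early transition state.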